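Frontier orbital energies open the analysis of `Clc1ccccc1C[C:4]#[CH:8].C[S:5][OH:2]>>C[S@:5](/[CH:8]=[CH:4]/Cc1ccccc1Cl)=[O:2]`, in which partner A is `[CH:8]#[C:4]Cc1ccccc1Cl`, which bears C4 and C8, and partner B is `C[S:5][OH:2]`, which bears O2, H2 and S5. Partner A has the HOMO of partner A at -6.8 eV at B3LYP-D3(BJ)/def2-SVP and the LUMO of partner A at -0.7 eV at B3LYP-D3(BJ)/def2-SVP. Partner B has the HOMO of partner B at -6.1 eV at B3LYP-D3(BJ)/def2-SVP and the LUMO of partner B at -0.1 eV at B3LYP-D3(BJ)/def2-SVP. Which pairing of frontier orbitals lies closer in energy? Of the two pairings, the gap from the HOMO of partner A to the LUMO of partner B at B3LYP-D3(BJ)/def2-SVP, 6.7 eV, is larger than the gap from the HOMO of partner B to the LUMO of partner A at B3LYP-D3(BJ)/def2-SVP, 5.5 eV.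

As drawn, from left to right, this step is a syn addition of a sulfenic acid to an alkyne over five centres, giving the vinyl sulfoxide.

The drawn structures name the changes: C8-S5 forms, C4-H2 forms and O2-H2 breaks, while the C4-C8 triple bond drops to a double bond. C8 is the alkyne carbon that carries a hydrogen; C4 carries the methylene group linking it to the chlorinated benzene ring. S5 bears a methyl group and ends as the sulfoxide sulfur, doubly bonded to O2. How long are the three bonds at the saddle point, how far has each come, and do the two bonds at H2 change in concert?

The optimised saddle point has lengths of 1.47 Å for C4-H2 and 2.33 Å for C8-S5 and 1.15 Å for O2-H2 at the transition state. Bond orders are Wiberg bond orders in the IAO basis and charges are IAO charges, at B3LYP-D3(BJ)/def2-SVP. On that scale, C4-H2 stands at 35% of its change in bond order at the transition state, C8-S5 stands at 48% of its change in bond order and O2-H2 stands at 36% of its change in bond order. The three forming and breaking bonds have made 40% of their change in bond order on average, and the transition state is early. For the migrating hydrogen, along the path O2-H2 and C4-H2 change together, and O2-H2 and C4-H2 are about equally far along at the transition state. Along the path the bonds change in one stage, with a synchronicity of 0.90 at the transition state.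

Which partner gives electrons? Partner B has given up 0.19 e of charge at the transition state, and partner A has taken up 0.19 e of charge at the transition state.

How high is the step? The setting, unless another is named: free energy (harmonic, 1 M), ωB97M-V/def2-TZVP//B3LYP-D3(BJ)/def2-SVP, the gas phase, with a barrier measured from the complex of the two partners. The calculation arrives at a barrier of 22.3 kcal/mol above the complex of the two partners, in free energy (harmonic, 1 M) at ωB97M-V/def2-TZVP//B3LYP-D3(BJ)/def2-SVP in the gas phase. What does bending each partner into shape cost? The electronic distortion energy of partner A at B3LYP-D3(BJ)/def2-SVP in the gas phase, 21.0 kcal/mol, is larger than that of partner B, 17.8 kcal/mol. Against that cost stands an electronic interaction energy of -29.1 kcal/mol between the two distorted partners at the transition state at B3LYP-D3(BJ)/def2-SVP in the gas phase.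

Where does the step end? The computed path closes with a -20.7 kcal/mol reaction energy between the minima at the two ends of the path, in free energy (harmonic, 1 M) at ωB97M-V/def2-TZVP//B3LYP-D3(BJ)/def2-SVP in the gas phase.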